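Groups first, straight off the drawing: `CO/[CH:6]=[CH:1]/[CH2:4][SiH:9](C)C>>CO[C@@H:6]([CH:1]=[CH2:4])[SiH:9](C)C`. C6 carries the methoxy group and one hydrogen, and it sits at one end of the double bond. C1, at the other end of that double bond, carries one hydrogen and is joined to the methylene carbon C4. C4 bears two hydrogens and Si9, and Si9 bears two methyl groups and one hydrogen. As drawn, from left to right, this step is a 1,3-silyl shift of an allylsilane.

The reactant is an open chain: reading from the oxygen, the methoxy group, C6, C1, C4, then Si9 at the far end. The methoxy group and C4 stand trans across the double bond as drawn. Neither molecule has a ring, neither has a formal charge, and the two are isomers. C1 stands between C4 and C6 on both sides of the arrow, and it holds neither the oxygen nor the silicon on either side.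

Now the bonds. The Si9-C4 bond breaks. The new Si9-C6 bond forms, at the carbon that already holds the methoxy group. C4-C1 rises to a double bond, and C1-C6 drops to a single bond. Each of the three chain carbons keeps its hydrogens, the carbon-oxygen bond at C6 stays, and Si9 keeps its two methyl groups and its hydrogen.

In the product, `[CH2:4]=[CH:1][C@H:6](OC)[SiH:9](C)C`, C6 now bears the methoxy group, Si9, C1 and one hydrogen, a stereocentre drawn with one configuration, and C4 is a methylene end on a terminal double bond.

Counted from the reactant at its lowest located minimum: electronic energies, gas phase, geometries from B3LYP-D3(BJ)/def2-SVP throughout. The barrier of this step: 57.5 kcal/mol at B3LYP-D3(BJ)/def2-SVP; 55.9 kcal/mol at B3LYP-D3(BJ)/def2-TZVP; the move, -1.6 kcal/mol. That move has a median of -1.3 kcal/mol in its class (34 steps computed alike) and runs from -1.6 kcal/mol to -1.1 kcal/mol in eight of ten: this step lies at the lower edge of that span. A next step of this class computed alike: its barrier at B3LYP-D3(BJ)/def2-SVP plus the class's median, give or take 0.3 kcal/mol, is what to expect at B3LYP-D3(BJ)/def2-TZVP: it held in eight of ten or more of these steps. This step's own sum, 56.2 kcal/mol, misses its barrier at B3LYP-D3(BJ)/def2-TZVP by 0.3 kcal/mol: within the allowance.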